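On the alkyne side of `[N-:1]=[N+:5]=[O:2].COC(=O)c1ccc([C:4]#[C:9]C)cc1>>COC(=O)c1ccc(-[c:4]2[n:1][n:5][o:2][c:9]2C)cc1`, C9 carries a methyl group and C4 carries a benzene ring, and that ring has a methyl ester para to C4. As drawn, from left to right, this step is a 1,3-dipolar cycloaddition of nitrous oxide to an alkyne. The three-atom partner is `[N-:1]=[N+:5]=[O:2]`, a chain with N1 at one end under the formal negative charge, N5 in the middle under the formal positive charge, and O2 at the other end; N5 is double-bonded to each of its neighbours as drawn. The other partner is `C[C:9]#[C:4]c1ccc(C(=O)OC)cc1`, an internal alkyne: C4 and C9 are joined by a triple bond and neither bears a hydrogen. With a methyl group at one end and a benzene ring at the other, the two alkyne carbons are different, so the drawing has to say which end of the chain meets which carbon. It pairs O2 with C9, the carbon bearing the methyl group, and N1 with C4, the carbon bearing the benzene ring. Two bonds form, O2-C9 and N1-C4, and at the saddle point the five reacting atoms form a ring. The product `COC(=O)c1ccc(-[c:4]2[n:1][n:5][o:2][c:9]2C)cc1` has a new ring of five atoms, with N1 and N5 neutral as drawn: C9 now bears O2 and the methyl group, and C4 now bears N1 and the benzene ring. The two barriers are taken from the separated molecules; one level serves throughout, B3LYP-D3(BJ)/def2-SVP, for geometries and harmonic frequencies too; free energies are for ideal gases at 1 atm each, 298.15 K; in this class two molecules meet at the saddle point. A Gibbs free energy of activation adds to the electronic barrier the changes in zero-point energy, thermal enthalpy and, times minus the temperature, entropy. The electronic barrier of this step, 25.0 kcal/mol, becomes 36.9 kcal/mol in free energy: the correction amounts to +11.9 kcal/mol. +12.0 kcal/mol is the entropy term by itself: where two molecules moved and turned freely, one unit does so at the saddle point, and the rest has become vibration. In the 119 steps counted for this class the median correction is +11.0 kcal/mol, four in five from +10.5 kcal/mol to +12.3 kcal/mol; this step's correction lies inside that range. Expect a further step's barrier in free energy to be its electronic barrier plus 11.0 kcal/mol, with a margin of 1.3 kcal/mol, as in at least four of five counted steps of the class. Checked on this step itself: 36.0 kcal/mol from the rule, 36.9 kcal/mol from the calculation, a distance of 0.9 kcal/mol, inside the margin.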